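Student: How high is the barrier when `CC[C@@H](C)NC=O` gives up dihydrogen by itself, and what does the saddle point look like?

Let us begin with what the forecaster could see, and what not. It saw the drawn structures, the list of bonds that change, the method and the medium. It saw no energy, no length and no bond order from the calculation. The labelled reaction is `CC[C@@H](C)[NH:5][CH:1]=O>>CC[C@@H](C)[N:5]=[C:1]=O.[H][H]`. In the reactant, N5 carries H5 and the sec-butyl group, and C1 carries H1 and the carbonyl oxygen. Between reactant and products, C1-H1 breaks, N5-H5 breaks and H5-H1 forms, while N5-C1 rises to a double bond. The four reacting atoms N5, C1, H1 and H5 make a four-membered ring at the transition state.

Now the forecast. The forecaster reasoned that nothing outside the molecule helps, so the two hydrogens would have to meet within that small ring. It reasoned that the two bonds to be given up are strong ones. It thought the new bond could only be made once both hydrogens were bent toward each other. It argued that the orbitals should overlap poorly, since one hydrogen would leave like a proton and the other like a hydride, but that reason is mistaken: such a pairing helps dihydrogen form, and the poor overlap comes from the small ring. The forecaster held that the amide stabilisation of the reactant would have to be given up as well. From all this it expected a very costly step. The forecaster assumed that the products lie above the reactant in energy, and it concluded that the transition state should be late. In the forecaster's view both hydrogens would then stand well away from their original atoms. It expected H5-H1 to be close to its final length and N5-H5 to be clearly stretched.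

Next, the geometry at the saddle point. For reference, the calculation gives N5-H5 at 1.01 Å in the reactant as the data set optimised it and C1-H1 at 1.11 Å. The saddle point shows 0.98 Å for H5-H1 and 1.48 Å for C1-H1 and 1.36 Å for N5-H5 at the transition state. On the product side the calculation gives H5-H1 at 0.75 Å in the products as the data set optimised them together. The saddle point has a single imaginary frequency of 2026i cm-1.

How far has each bond come? A word on terms: by bond order is meant the Wiberg bond order in the IAO basis, by charge the IAO charge, at B3LYP-D3(BJ)/def2-SVP on the data set's geometries. On the new bond: H5-H1 has made 35% of its change in bond order at the transition state. On the two bonds that are given up: C1-H1 has made 59% of its change in bond order, and N5-H5 has made 64% of its change in bond order. C1-H1 is further along than H5-H1 at the transition state, and at the transition state, N5-H5 is further along than H5-H1. On average the three forming and breaking bonds stand at 52% of their change in bond order at the transition state. The calculation also gives an N5-C1 bond order of 1.54. The charges speak to the picture of the two hydrogens: the calculation gives a charge of 0.08 e on H1 in the reactant as the data set optimised it and a charge of 0.25 e on H5. At the saddle point it gives a charge of -0.09 e on H1 at the transition state and a charge of 0.25 e on H5.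

Now your question about the height. A convention comes with it: energies are given in electronic energy with zero-point energy at ωB97X-D3/def2-TZVP in the gas phase, unless something else is named, and a barrier is counted from the reactant as the data set optimised it. The energies at ωB97X-D3/def2-TZVP are those of the data set of Grambow, Pattanaik and Green; the set checked that the motion of the imaginary mode fits the bonds that change and reports no path followed down from the saddle point; bond orders, charges and any energy named at B3LYP-D3(BJ)/def2-SVP are ours, on the data set's geometries. The calculation gives a 78.7 kcal/mol barrier in electronic energy with zero-point energy at ωB97X-D3/def2-TZVP in the gas phase (above the reactant as the data set optimised it). For the balance of the two sides it gives a reaction energy of 18.8 kcal/mol in electronic energy with zero-point energy at ωB97X-D3/def2-TZVP in the gas phase (between the two sides as the data set optimised them). For the way back it gives a reverse barrier of 59.9 kcal/mol in electronic energy with zero-point energy at ωB97X-D3/def2-TZVP in the gas phase (above the products as the data set optimised them together, as one complex).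

That leaves the verdicts, item by item. On the barrier: the blind forecast of 78.0 kcal/mol for the barrier in electronic energy with zero-point energy at ωB97X-D3/def2-TZVP in the gas phase (above the reactant as the data set optimised it) came out 0.7 kcal/mol too low, which counts as a hit. On the bond between the two hydrogens: the blind forecast of 1.05 Å for H5-H1 at the transition state came out 0.07 Å too long, which counts as a hit. On the bond from nitrogen to its hydrogen: the forecast of 1.35 Å for N5-H5 came out 0.01 Å too short, which counts as a hit. On the position of the saddle point: the blind forecast that the transition state would be late does not hold: the saddle point is central.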